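Notes to self on one triene and its two hydrogen shifts. The reactant is `[CH2:7]=[C:1](/[CH:11]=[CH:8]\[CH:10]=[CH:5]/[CH3:9])c1ccccc1F`. Reading along the chain from the methyl end: the methyl carbon C9 carries the moving hydrogen H9 and is bonded to C5. C5 is double-bonded to C10, C10 is single-bonded to C8, C8 is double-bonded to C11, and C11 is bonded to C1. C1 carries the fluorophenyl ring, with the fluorine next to the point of attachment, and it is double-bonded to the methylene end C7. So the ring sits on C1, right beside both possible landing sites for H9, while C9 has only the chain next to it.

Both shifts share these changes: H9-C9 breaks, C9-C5 rises to a double bond, C10-C8 rises to a double bond, C5-C10 drops to a single bond and C8-C11 drops to a single bond. The fork lies in where H9 lands. In the one-five hydrogen shift to Z-alkene, H9-C11 forms, C1 and C7 stay as drawn, and the product is `[CH2:9]=[CH:5]/[CH:10]=[CH:8]\[CH2:11]C(=C)c1ccccc1F`. In the one-seven hydrogen shift to EZ-alkenes, H9-C7 forms, C11-C1 rises to a double bond and C1-C7 drops to a single bond, and the product is `C=C/C=C\C=C(/C)c1ccccc1F`.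

The forecaster reasoned that the hydrogen on its way to C11 would stay on one face of the chain. That should force a flat and compressed arrangement with poor overlap. The forecaster pictured the route to C7 along a helically twisted triene, and it thought that the hydrogen could cross from one face to the other there. The forecaster argued that the chain as drawn would bring C9 and C7 close without much distortion. The forecaster expected that the shift to C7 would have the lower barrier by a clear margin.

For the numbers, energies are given in electronic energy at ωB97M-V/def2-TZVP//B3LYP-D3(BJ)/def2-SVP in the gas phase, unless something else is named, and a barrier is counted from the reactant at its lowest located minimum. The blind forecast that the one-seven hydrogen shift to EZ-alkenes path would have the lower barrier holds: the barrier in electronic energy above the reactant at its lowest located minimum at ωB97M-V/def2-TZVP//B3LYP-D3(BJ)/def2-SVP in the gas phase on the one-five hydrogen shift to Z-alkene path, 40.4 kcal/mol, is higher than that on the one-seven hydrogen shift to EZ-alkenes path, 25.8 kcal/mol. On the size of the margin, the blind forecast of 10.0 kcal/mol for the gap by which the one-seven hydrogen shift to EZ-alkenes path would lie below the other, both barriers taken in electronic energy above the reactant at its lowest located minimum at ωB97M-V/def2-TZVP//B3LYP-D3(BJ)/def2-SVP in the gas phase, came out 4.6 kcal/mol too small.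

Counted directly, the barrier in electronic energy above the reactant at its lowest located minimum at ωB97M-V/def2-TZVP//B3LYP-D3(BJ)/def2-SVP in the gas phase of the one-five hydrogen shift to Z-alkene path lies 14.6 kcal/mol above that of the one-seven hydrogen shift to EZ-alkenes path. The one-seven hydrogen shift to EZ-alkenes path is favoured over the one-five hydrogen shift to Z-alkene path, of the paths computed. The method behind the geometries has its own pair of barriers, and there the barrier in electronic energy above the reactant at its lowest located minimum at B3LYP-D3(BJ)/def2-SVP in the gas phase on the one-seven hydrogen shift to EZ-alkenes path, 19.5 kcal/mol, is lower than that on the one-five hydrogen shift to Z-alkene path, 38.4 kcal/mol. For the two product sides, the reaction energy in electronic energy between the separate, relaxed molecules of the two sides at ωB97M-V/def2-TZVP//B3LYP-D3(BJ)/def2-SVP in the gas phase on the one-seven hydrogen shift to EZ-alkenes path, -2.6 kcal/mol, is lower than that on the one-five hydrogen shift to Z-alkene path, 1.3 kcal/mol.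

Now the saddle points themselves. On how far a bond has changed, by bond order is meant the Wiberg bond order in the IAO basis, at B3LYP-D3(BJ)/def2-SVP. The saddle point on the way to C11 shows H9-C11 at 1.46 Å and H9-C9 at 1.42 Å at the transition state of the one-five hydrogen shift to Z-alkene path. Side by side, H9-C9 at the transition state of the one-five hydrogen shift to Z-alkene path, 1.42 Å, is shorter than H9-C11, 1.46 Å. In terms of progress, H9-C9 and H9-C11 are about equally far along at the transition state of the one-five hydrogen shift to Z-alkene path.

The saddle point on the way to C7 shows H9-C7 at 1.37 Å and H9-C9 at 1.35 Å at the transition state of the one-seven hydrogen shift to EZ-alkenes path. Here H9-C7 at the transition state of the one-seven hydrogen shift to EZ-alkenes path, 1.37 Å, and H9-C9, 1.35 Å, are about the same. At the transition state of the one-seven hydrogen shift to EZ-alkenes path, H9-C9 and H9-C7 are about equally far along.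

Both saddle points have this in common: the transition state is central in both paths, and the two paths are about the same in the mean share of their change in bond order that the two forming and breaking bonds have made and the synchronicity, all at the transition state. The two paths break one shared bond, and H9-C9 at the transition state of the one-seven hydrogen shift to EZ-alkenes path, 1.35 Å, is shorter than that bond at the transition state of the one-five hydrogen shift to Z-alkene path, 1.42 Å.

Does the H9-C9 distance at the transition state go along with the barrier here?

In this pair the lower barrier in electronic energy above the reactant at its lowest located minimum at ωB97M-V/def2-TZVP//B3LYP-D3(BJ)/def2-SVP in the gas phase goes with the shorter H9-C9 distance at the transition state.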